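The forecaster saw the structures, the bonds that change, the level and the medium, and it saw no number from the calculation. The reaction as drawn is `[C@@H]1(n2c(=O)cccc2)c2c(ccc([N+]([O-])=O)c2)OC(C)(C)[C@:6]1([CH3:5])[O:4][C:9](=[O:8])C>>[C:9](C)(=[O:4])[OH:8].CC1(C)Oc2ccc([N+](=O)[O-])cc2[C@H]([C:6]1=[CH2:5])n1c(=O)cccc1`. In kind, the step is a loss of acetic acid from an acetate. On the left, the ring carbon C6 carries the methyl carbon C5 and O4 of the acetate, whose carbon C9 also bears the carbonyl oxygen O8. On the right, O8-H5 forms, O4-C6 and C5-H5 break, C9-O8 drops to a single bond, and C9-O4 and C6-C5 each rise to a double bond.

The forecaster pictured O8 reaching back for H5 on C5 and O4-C6 breaking in the same step. It reasoned that the transition state would carry cationic character at C6. A tertiary centre should support that charge. The forecaster judged that the two ring neighbours of C6 would pull electrons and destabilise the charge. That should raise the barrier a little. Some relief as C6 flattened should offset part of this. The free energy barrier should lie close to the electronic one.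

For the geometry, the forecaster expected H5 to be in flight between C5 and O8, with C5-H5 stretched and O8-H5 forming. It reasoned that an electron-poor C6 would call for more help from the base, and that the acetate-like oxygen would be strongly basic.

A neural network potential named OrbMol v2 gave energies and coordinates. The potential imitates ωB97M-V with def2-TZVPD. Each electronic energy holds a correction from a small network taught on like steps at the potential's target DFT level. Gas-phase free energy (298 K, 1 atm, Grimme's treatment of low modes) is meant, measured from the path's first minimum. This step carries a 42.7 kcal/mol barrier. The blind forecast of 41.0 kcal/mol for the barrier was 1.7 kcal/mol too low. For the step as a whole there is an energy change of 5.4 kcal/mol, from one end of the path to the other, where the products remain together as one complex. One initial conformer lies behind the barrier.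

Now the bonds, beginning at the ring carbon. Bond orders are Wiberg's, taken from GFN2-xTB. At C6 the saddle point has an O4-C6 bond order of 0.35 at the saddle and a C6-C5 bond order of 1.38. The reactant has O4-C6 measuring 1.44 Å in the path's first minimum, and the saddle point shows O4-C6 at 1.96 Å at the saddle. At the acetate carbon C9, the transition state has a C9-O8 bond order of 1.43 and a C9-O4 bond order of 1.44.

The hydrogen on C5 comes next, with a C5-H5 bond order of 0.43. The reactant has a C5-H5 separation of 1.08 Å in the path's first minimum, and the saddle point shows a C5-H5 length of 1.33 Å at the transition state. The forecast of 1.30 Å for C5-H5 proved 0.03 Å too short.

On the oxygen side of H5, the transition state has an O8-H5 bond order of 0.38. The product has an O8-H5 distance of 0.97 Å at the path's product end, and the saddle point shows O8-H5 at 1.27 Å at the saddle. The forecast of 1.32 Å for O8-H5 was 0.05 Å too long. Thermal terms come from the uncorrected potential.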